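`C[C:8]1(C)[CH:2]=[CH:5][CH:4]=[C:9](CC#N)[S:6]1`

S6-C8 has to break, and it is the one bond marked for breaking in `C[C:8]1(C)[CH:2]=[CH:5][CH:4]=[C:9](CC#N)[S:6]1>>C[C:8](C)=[CH:2]/[CH:5]=[CH:4]\[C:9](CC#N)=[S:6]`; no atom gains a new neighbour. Trust nothing until it is counted. The reactant `C[C:8]1(C)[CH:2]=[CH:5][CH:4]=[C:9](CC#N)[S:6]1` is a six-membered ring holding one sulfur atom. Walking round it, S6 is bonded to C8 and C9, C8 to C2, C2 to C5, C5 to C4 and C4 to C9. C8 carries two methyl groups and C9 carries the cyanomethyl group; these groups stay where they are, and C2, C5 and C4 each keep one hydrogen. The drawn double bonds have to shift as well. S6-C9 rises to a double bond, C8-C2 rises to a double bond, and C5-C4 rises to a double bond. C2-C5 drops to a single bond, and C4-C9 drops to a single bond. Once the ring is open, S6 stands at one end of the chain, on C9, and C8 stands at the other end with its two methyl groups, which gives `C[C:8](C)=[CH:2]/[CH:5]=[CH:4]\[C:9](CC#N)=[S:6]`.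

As drawn, from left to right, this step is a six-electron ring opening of a 2H-thiopyran, in which the bond from sulfur to the saturated ring carbon breaks, to an open-chain thiocarbonyl compound with a cis middle double bond.

The drawing stops at connectivity; distances, bond orders and energies belong to the calculation. For the energies, one convention: here the level is B3LYP-D3(BJ)/def2-SVP in the gas phase, energies are told in electronic energy and a barrier is measured from the minimum at the reactant end of the path, save where something else is named. For the bonds, another: bond orders are Wiberg bond orders in the IAO basis. The path runs in one stage.

Watch S6 and C8 from here on. How long is S6-C8 on the climb, and how much bond order does it keep there? At 49% of the stretch of the path in which the bonds change, the electronic energy at B3LYP-D3(BJ)/def2-SVP in the gas phase is 21.3 kcal/mol above the minimum at the reactant end of the path, with S6-C8 at 2.43 Å (bond order 0.56). At what place on that stretch does this bond reach the midpoint of its change? S6-C8 is half changed at 54% of the stretch of the path in which the bonds change.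

And where, on the same stretch, is the saddle point? The transition state lies at 72% of that stretch. How high does it stand? The calculation gives a barrier of 23.7 kcal/mol above the minimum at the reactant end of the path, in electronic energy at B3LYP-D3(BJ)/def2-SVP in the gas phase. A second calculation on the same geometry gives a barrier of 32.0 kcal/mol above the minimum at the reactant end of the path, in electronic energy at ωB97M-V/def2-TZVP//B3LYP-D3(BJ)/def2-SVP in the gas phase. How much of its change in bond order has S6-C8 made at that saddle point? At the transition state the breaking bond stands at 75% of its change in bond order; under 40% counts as early and over 60% as late, so it is late; the per cent of the stretch measures something else, the place on the way.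

A sceptic still wants to see the bond at the far edge of the stretch. What remains of S6-C8 there? At 99% of the stretch of the path in which the bonds change, the electronic energy at B3LYP-D3(BJ)/def2-SVP in the gas phase is 22.1 kcal/mol above the minimum at the reactant end of the path, with S6-C8 at 2.89 Å (bond order 0.09). The path goes on beyond the point at 99% of that stretch: the energy there is still 4.1 kcal/mol above the minimum at the product end of the path. The step as a whole comes with an 18.0 kcal/mol reaction energy between the minima at the two ends of the path, in electronic energy at B3LYP-D3(BJ)/def2-SVP in the gas phase.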